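`CC(=O)/[CH:9]=[S+:8]/[O-:3].COC(=O)C[C:5]#[CH:6]`

Five atoms make up the ring in which the bonds change: C9, S8 and O3 of the sulfine `CC(=O)/[CH:9]=[S+:8]/[O-:3]`, and C5 and C6 of the alkyne `COC(=O)C[C:5]#[CH:6]`. In the sulfine, C9 carries a hydrogen and an acetyl group and is double-bonded to S8, which bears a formal positive charge, while O3 bears a formal negative charge. In the alkyne, C5 carries the methylene group that links it to the methyl ester, and C6 carries a hydrogen. The ends of the three-atom unit are C9 and O3; the ends of the two-atom unit are C5 and C6. Those ends can be paired in two ways, and the fork lies there: the two paths use the same atoms and differ in which carbon of the alkyne goes to which end of the sulfine.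

On one pairing the reaction reads `CC(=O)/[CH:9]=[S+:8]/[O-:3].COC(=O)C[C:5]#[CH:6]>>COC(=O)C[C:5]1=[CH:6][O:3][S:8][C@@H:9]1C(C)=O`. C9-C5 forms, O3-C6 forms, and the ring of `COC(=O)C[C:5]1=[CH:6][O:3][S:8][C@@H:9]1C(C)=O` closes through S8, O3, C6, C5 and C9. The substituted carbon at carbon path: this sulfine has two forms, and this step starts from the one with the larger group on carbon across from the oxygen; its barrier and reaction energy count from that form alone.

On the other pairing the reaction reads `CC(=O)/[CH:9]=[S+:8]/[O-:3].COC(=O)C[C:5]#[CH:6]>>COC(=O)C[C:5]1=[CH:6][C@@H:9](C(C)=O)[S:8][O:3]1`. C9-C6 forms, O3-C5 forms, and the ring of `COC(=O)C[C:5]1=[CH:6][C@@H:9](C(C)=O)[S:8][O:3]1` closes through S8, O3, C5, C6 and C9. The substituted carbon at oxygen path: this sulfine has two forms, and this step starts from the one with the larger group on carbon across from the oxygen; its barrier and reaction energy count from that form alone.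

In both products C9-S8 drops to a single bond, and C5-C6, a triple bond in the alkyne, is drawn as a double bond in the ring. The drawings leave several matters open. How long are the new bonds at each transition state, and how far has each come? How high does each barrier stand? Where do the two transition states part company, if they do?

On each path the reacting atoms form a ring of five atoms at the transition state, and that structure is s-trans: the non-reacting carbonyl group on C9 has its oxygen on the side of its bond to C9 away from the double bond C9-S8. For the pairing of C9 with C5, the optimised structure has 2.28 Å for C9-C5 and 2.05 Å for O3-C6 at the transition state of the substituted carbon at carbon path. The progress of a bond needs a measure of its own, and charges will be wanted too. Here, by bond order is meant the Wiberg bond order in the IAO basis, by charge the IAO charge, at B3LYP-D3(BJ)/def2-SVP. How far have the two new bonds come on this path? O3-C6 and C9-C5 are about equally far along at the transition state of the substituted carbon at carbon path. For the pairing of C9 with C6, the saddle point shows 2.12 Å for C9-C6 and 2.22 Å for O3-C5 at the transition state of the substituted carbon at oxygen path.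

How high, then, do these two structures stand? Heights need a stated convention. The setting, unless another is named: electronic energy, ωB97M-V/def2-TZVP//B3LYP-D3(BJ)/def2-SVP, the gas phase, with a barrier measured from the separated molecules. The calculation finds that the barrier in electronic energy above the separated molecules at ωB97M-V/def2-TZVP//B3LYP-D3(BJ)/def2-SVP in the gas phase on the substituted carbon at oxygen path, 18.4 kcal/mol, and that on the substituted carbon at carbon path, 18.4 kcal/mol, are about the same. For the gap between them, the barrier in electronic energy above the separated molecules at ωB97M-V/def2-TZVP//B3LYP-D3(BJ)/def2-SVP in the gas phase of the substituted carbon at carbon path and that of the substituted carbon at oxygen path lie 0.0 kcal/mol apart, which counts as about the same. The substituted carbon at carbon path and the substituted carbon at oxygen path lie too close to name a winner.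

Where do the two structures stand on their paths? The transition state is early in both paths. What of the charges at the sulfine ends of the ring? At the carbon end, the charge on C9 at the transition state of the substituted carbon at oxygen path, -0.32 e, and that at the transition state of the substituted carbon at carbon path, -0.34 e, are about the same. At the oxygen end, the charge on O3 at the transition state of the substituted carbon at oxygen path, -0.70 e, is more negative than that at the transition state of the substituted carbon at carbon path, -0.65 e. And the two carbons of the alkyne? They carry a charge of -0.05 e on C5 at the transition state of the substituted carbon at carbon path and a charge of -0.11 e on C6. On the rival path they carry a charge of -0.22 e on C6 at the transition state of the substituted carbon at oxygen path and a charge of 0.07 e on C5.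

The two rings as formed remain to be compared. For these, the reaction energy in electronic energy between the separate, relaxed molecules of the two sides at ωB97M-V/def2-TZVP//B3LYP-D3(BJ)/def2-SVP in the gas phase on the substituted carbon at carbon path, -55.5 kcal/mol, is higher than that on the substituted carbon at oxygen path, -57.1 kcal/mol. Now the same two paths once more: the barrier in electronic energy above the separated molecules at B3LYP-D3(BJ)/def2-SVP in the gas phase on the substituted carbon at carbon path, 6.8 kcal/mol, is lower than that on the substituted carbon at oxygen path, 8.7 kcal/mol.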